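Which bonds have to be made and broken starts with the reaction as drawn: `CC(=O)[C:7]#[N+:3][S-:9].C1C[C:5](=[O:2])C1>>CC(=O)[C:7]1=[N:3][S:9][C:5]2(CCC2)[O:2]1`. As drawn, from left to right, this step is a 1,3-dipolar cycloaddition of a nitrile sulfide to a carbonyl group. C7-O2 and S9-C5 are the two bonds to make. The other two bonds change in order and stay in place: C7-N3 drops to a double bond from the triple bond of the starting material, and O2-C5 drops to a single bond. The nitrile sulfide `CC(=O)[C:7]#[N+:3][S-:9]` is an open chain with C7, N3 and S9 in a row. C7 carries an acetyl group and is otherwise bonded only to N3. N3 carries the formal positive charge and stands between C7 and S9. S9 is the end of the chain, bonded only to N3, with the formal negative charge. The acetyl group has its own carbonyl, which carries no label and stays as drawn through the step. The partner `[O:2]=[C:5]1CCC1` is cyclobutanone, a four-membered carbon ring with one ketone. C5 is the carbonyl carbon, a ring member held by two ring methylene groups, with a third methylene across the ring from it. O2 is bonded to C5 alone and carries no formal charge. Neither C5 nor C7 bears a hydrogen. The carbon end of the chain, C7, takes the oxygen, and the sulfur end, S9, takes the carbonyl carbon. New in `CC(=O)[C:7]1=[N:3][S:9][C:5]2(CCC2)[O:2]1` is a five-membered ring of C7, N3, S9, C5 and O2, and the formal charges are gone. C7 now bears the acetyl group, O2 and its double bond to N3. C5 now bears O2, S9 and the two methylene groups of the four-membered ring, so C5 is the spiro atom shared by both rings. The geometries come from B3LYP-D3(BJ)/def2-SVP; the barriers, electronic energies in the gas phase, count from the separated molecules. This step's barrier reads 8.4 kcal/mol at M06-2X/def2-TZVP and 6.5 kcal/mol at ωB97M-V/def2-TZVP, a move by -1.9 kcal/mol. Eight of ten of the 42 steps of its class computed alike show a move between -2.5 kcal/mol and -1.4 kcal/mol, with a median of -1.9 kcal/mol: this step lies inside that span. In eight of ten or more of these steps the class's median, added to the barrier at M06-2X/def2-TZVP, gave the barrier at ωB97M-V/def2-TZVP to within 0.6 kcal/mol: on a next step of the class computed alike allow for that much. On this step itself 8.4 kcal/mol with the median added gives 6.5 kcal/mol, 0.0 kcal/mol from the 6.5 kcal/mol at ωB97M-V/def2-TZVP: within that allowance; taken as it is, the barrier at M06-2X/def2-TZVP misses that at ωB97M-V/def2-TZVP by 1.9 kcal/mol; this step is itself among the 42 steps counted.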